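`CN1[CH2:8][CH:2]=[C:6](Cc2ccccc2)[CH2:4]1`

The question is what a benzyl group on C6 changes when `CN1[CH2:8][CH:2]=[C:6](Cc2ccccc2)[CH2:4]1` and `CN1CC=CC1` each give off a hydrogen molecule to form `Cn1ccc(Cc2ccccc2)c1` and `Cn1cccc1`.

Both rings carry a methyl group on the nitrogen, and that nitrogen is bonded to C8 and C4, the two carbons that each give up a hydrogen. With labels, the benzyl member reacts as `CN1[CH2:8][CH:2]=[C:6](Cc2ccccc2)[CH2:4]1>>Cn1[cH:8][cH:2][c:6](Cc2ccccc2)[cH:4]1.[H][H]`, and the hydrogen member as `CN1[CH2:8][CH:2]=[CH:6][CH2:4]1>>Cn1[cH:8][cH:2][cH:6][cH:4]1.[H][H]`. H8-C8 breaks, C4-H4 breaks, and H8-H4 forms. C8-C2 rises to a double bond, C6-C4 rises to a double bond, and C2-C6 drops to a single bond. C6 carries a benzyl group in one member and a hydrogen in the other. C6 gives up no hydrogen; it is bonded to C4, which does. The phenyl ring stands one carbon away from C6.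

The forecaster expected the benzyl group to act as a mildly electron-releasing alkyl group. It reasoned that the methylene would insulate the phenyl ring from the ring double bond. It thought that the group would steady the double bond of the reactant and the spreading ring electrons of the transition state alike. Those two effects should largely cancel, and any remainder should slightly favour the benzyl member. It reasoned that the group would be too remote to disturb the breaking bonds. The forecaster concluded that the two barriers would be essentially the same, with the benzyl member marginally lower if anything.

Now to the two barriers. Barriers are counted from the reactant at its lowest located minimum; unless something else is named they are given in electronic energy, in the gas phase, at ωB97M-V/def2-TZVP//B3LYP-D3(BJ)/def2-SVP. The blind forecast that the two barriers would come out about the same does not hold: the barrier in electronic energy above the reactant at its lowest located minimum at ωB97M-V/def2-TZVP//B3LYP-D3(BJ)/def2-SVP in the gas phase for the benzyl member, 48.5 kcal/mol, is higher than that for the hydrogen member, 47.4 kcal/mol. The barrier in electronic energy above the reactant at its lowest located minimum at ωB97M-V/def2-TZVP//B3LYP-D3(BJ)/def2-SVP in the gas phase of the benzyl member lies 1.1 kcal/mol above that of the hydrogen member. As for the size of that gap, the blind forecast of 0.4 kcal/mol for the gap between the two barriers in electronic energy above the reactant at its lowest located minimum at ωB97M-V/def2-TZVP//B3LYP-D3(BJ)/def2-SVP in the gas phase came out 0.7 kcal/mol too small.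

The transition states come next. Charges are IAO charges and bond orders are Wiberg bond orders in the IAO basis, at B3LYP-D3(BJ)/def2-SVP. The bonds to ask about are C4-H4, on the carbon bonded to C6, and H8-C8, on the carbon bonded to C2. At the transition state of the benzyl member, H8-C8 and C4-H4 are about equally far along, and at the transition state of the hydrogen member, C4-H4 and H8-C8 are about equally far along. Across the reacting atoms, the two members are about the same in the mean share of their change in bond order that the three forming and breaking bonds have made, the charge on H8, the charge on C8, the charge on C4, the charge on H4 and the synchronicity, all at the transition state. Seen along the path, the transition state is central in both members.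

At the end of the step, the reaction energy in electronic energy between the separate, relaxed molecules of the two sides at ωB97M-V/def2-TZVP//B3LYP-D3(BJ)/def2-SVP in the gas phase for the benzyl member, 7.4 kcal/mol, is higher than that for the hydrogen member, 5.3 kcal/mol.

The same pair of barriers can be read once more from the method that supplied the geometries. The benzyl member shows a 46.2 kcal/mol barrier in electronic energy above the reactant at its lowest located minimum at B3LYP-D3(BJ)/def2-SVP in the gas phase for the benzyl member. The hydrogen member shows a 45.2 kcal/mol barrier in electronic energy above the reactant at its lowest located minimum at B3LYP-D3(BJ)/def2-SVP in the gas phase for the hydrogen member.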